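What becomes of the silyl group and the carbonyl oxygen in this step?

Begin with the groups that sit on the reacting atoms, in the reaction as drawn: `N#Cc1ccc([C:6](=[O:1])[SiH3:2])cc1>>N#Cc1ccc([C:6][O:1][SiH3:2])cc1`. The step drawn here, read from left to right, is a 1,2-shift of silicon from carbon to oxygen in an acylsilane. Take the left side first, `N#Cc1ccc([C:6](=[O:1])[SiH3:2])cc1`. The carbonyl carbon C6 bears the silyl group through Si2, and Si2 carries three hydrogens. O1 is double-bonded to C6 and has no other partner. C6 also bears a benzene ring, and a cyano group stands on that ring para to C6.

Now the right side, `N#Cc1ccc([C:6][O:1][SiH3:2])cc1`. This is again one neutral molecule, an isomer of the reactant, with the same atoms in a new arrangement. Si2 is bound to O1, and O1 joins Si2 to C6 through two single bonds. C6 has two bonds, one to O1 and one to the ring, and no hydrogen: as drawn it is a carbene carbon with no formal charge. Reading across the arrow, Si2-O1 is the new bond. Si2-C6 breaks. C6-O1 drops to a single bond.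

Everything here is at B3LYP-D3(BJ)/def2-SVP in the gas phase, the geometries and harmonic frequencies too; throughout this class one molecule becomes another; the two reaction energies told here are taken between the reactant and the product, each at its lowest located minimum, as the product side's energy less the reactant side's; free energies are for ideal gases at 298.15 K, each species at 1 atm. This step has an electronic reaction energy of 32.7 kcal/mol; in free energy it stands at 32.8 kcal/mol: a correction of +0.1 kcal/mol. The number of molecules stays the same, so translation and nearly all rotation carry over: the entropy term alone comes to +0.3 kcal/mol; beside the entropy term stands -0.2 kcal/mol of zero-point energy and thermal enthalpy. Taking every class together, over 14,077 computed steps in which one molecule becomes another, none larger than 26 non-hydrogen atoms, the corrections have their median at 0.0 kcal/mol; -1.7 kcal/mol to +2.8 kcal/mol holds four in five; for any such step of a class not counted here the electronic reaction energy stands as the estimate; margin 2.8 kcal/mol. For the 105 steps counted in this class alone the correction has a median of -0.8 kcal/mol and spans -1.5 kcal/mol to -0.1 kcal/mol in four cases of five; the step told here stands over that range. The finer rule puts the reaction energy in free energy of a further step of the class at its electronic reaction energy less 0.8 kcal/mol, margin 0.7 kcal/mol (how far that range reaches from its median); neither margin says how accurate a reaction energy is at this level: each measures the spread of the correction. Worked on this step, the rule by the count of molecules keeps 32.7 kcal/mol; computed: 32.8 kcal/mol; 0.1 kcal/mol apart, inside the count's margin of 2.8 kcal/mol. With the class known, 32.7 kcal/mol less 0.8 kcal/mol comes to 31.9 kcal/mol, which leaves 0.9 kcal/mol to the computed 32.8 kcal/mol, outside the class's margin of 0.7 kcal/mol; on this step the rule by the count of molecules is the closer of the two.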